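`COc1ccc([C:2]2=[CH:6][CH2:5][C:7](=[O:8])[CH2:3]2)cc1`

A para-methoxyphenyl group sits on C2, one of the two alkene carbons of a five-membered ring, and the other alkene carbon, C6, carries one hydrogen. The methylene carbon C5 stands next to C6, and the methylene carbon C3 stands next to C2. Both methylene carbons are bonded to the carbonyl carbon C7, which bears O8, so the ketone has a methylene group on either side of it and is bonded to neither alkene carbon.

The step as drawn is `COc1ccc([C:2]2=[CH:6][CH2:5][C:7](=[O:8])[CH2:3]2)cc1>>COc1ccc([C:2]([CH:6]=[CH2:5])=[CH2:3])cc1.[C-:7]#[O+:8]`. Read from left to right, one molecule becomes two, and the ring is gone. The right-hand side holds an open chain of four carbons, C3, C2, C6 and C5, with the aryl group on C2, and beside it carbon monoxide, made up of C7 and O8. Two bonds break, C5-C7 and C3-C7, and both of them are bonds to the carbonyl carbon. No new connection between atoms appears anywhere in the drawing. The remaining changes lie in bonds that already exist: C5-C6 rises to a double bond, C2-C3 rises to a double bond, and C6-C2 drops to a single bond. The product chain is therefore a diene with the aryl group on the inner carbon C2, and its two end carbons, C3 and C5, are the carbons that were bonded to C7. In carbon monoxide as drawn, C7 bears a formal negative charge and O8 a formal positive charge. No bond of the para-methoxyphenyl group is among those that change.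

Energies are electronic, at B3LYP-D3(BJ)/def2-SVP; the barrier is counted from the minimum at the reactant end of the path; each number in a solvent rests on single points at the gas-phase geometries and is set against the gas phase; 0.5 kcal/mol or less counts as about the same. The calculation assigns this step a barrier of 55.3 kcal/mol in the gas phase. With the conductor-like model, acetonitrile raises the barrier by 2.3 kcal/mol; toluene raises it by 1.3 kcal/mol. With SMD, acetonitrile raises the barrier by 4.2 kcal/mol; toluene raises it by 3.3 kcal/mol. Between the conductor-like model and SMD the barrier differs most for toluene: by 2.0 kcal/mol, SMD's being the higher. Charges are IAO charges. The labelled atoms are the ring carbons C2, C3, C5, C6 and C7 and the carbonyl oxygen O8 as drawn; at them C5-C7 and C3-C7 break, C5-C6 and C2-C3 rise to double bonds, C6-C2 drops to a single bond, and C7-O8 is drawn double on the left and triple on the right. Signs aside, the labelled atoms bear 0.42 e less charge at the transition state than at the reactant end of the path. Take 100 steps computed alike whose labelled atoms bear over 0.10 e less charge, signs aside, at the transition state: acetonitrile in the conductor-like model lowers the barrier in 31 of them, leaves it about the same in 36 and raises it in 33; this step is among the 33 with the higher barrier; in SMD acetonitrile raises this step's barrier.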